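Before any energy, what is actually on the page? The step as drawn is `CS(=O)(=O)[C:6]([CH:3]=[CH2:2])=[CH2:5].CCC[CH:1]=[O:8]>>CCC[C@H:1]1[CH2:5][C:6](S(C)(=O)=O)=[CH:3][CH2:2][O:8]1`. The sulfone carries its methylsulfonyl group on C6, an inner carbon of the chain C5, C6, C3, C2, and the two ends of that chain, C5 and C2, are methylene ends. The aldehyde carries a propyl group on C1, and O8 is its oxygen. The methylsulfonyl group therefore stands next to C5, and the propyl group stands on the carbon that C5 has to reach.

What has to change? C5-C1 forms and C2-O8 forms, and the product is a six-membered ring with one oxygen in it. C6-C3 rises to a double bond. C5-C6 drops to a single bond, C3-C2 drops to a single bond and C1-O8 drops to a single bond. The step drawn here, read from left to right, is a hetero-Diels-Alder reaction of a diene with a heterodienophile.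

A drawing holds no energy, and it holds no geometry for the saddle point either. So where does the geometry come from? The saddle point and the minima on both sides were optimised at B3LYP-D3(BJ)/def2-SVP in gas phase. At that saddle point the reacting atoms form a ring of six atoms, and the propyl group is endo. Every other level here is a single point on those geometries.

A barrier always belongs to some level, and a sceptic has to ask how much of the number belongs to the level chosen. With the structures left as they are, how far does the barrier differ from one level to the next, and in which direction? Unless something else is named, an energy here is an electronic energy at B3LYP-D3(BJ)/def2-SVP in the gas phase and a barrier is counted from the separated molecules.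

Begin with a change of basis set alone. Going from B3LYP-D3(BJ)/def2-SVP to B3LYP-D3(BJ)/def2-TZVP//B3LYP-D3(BJ)/def2-SVP, in electronic energy in the gas phase, raises the barrier, counted from the separated molecules, by 5.7 kcal/mol. What does another functional on that same basis set do? Going from B3LYP-D3(BJ)/def2-SVP to M06-2X/def2-TZVP//B3LYP-D3(BJ)/def2-SVP, in electronic energy in the gas phase, raises the barrier, counted from the separated molecules, by 7.0 kcal/mol. And a third functional on that basis set? Going from B3LYP-D3(BJ)/def2-SVP to ωB97X-D/def2-TZVP//B3LYP-D3(BJ)/def2-SVP, in electronic energy in the gas phase, raises the barrier, counted from the separated molecules, by 9.1 kcal/mol.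

Those are differences, and a difference leaves the barrier itself still to be stated. What are the barriers, level by level? Keeping the structures of the saddle point and of the minima on both sides as B3LYP-D3(BJ)/def2-SVP gave them, the barrier in electronic energy above the separated molecules in the gas phase is 16.3 kcal/mol at B3LYP-D3(BJ)/def2-SVP, 22.0 kcal/mol at B3LYP-D3(BJ)/def2-TZVP, 23.3 kcal/mol at M06-2X/def2-TZVP and 25.4 kcal/mol at ωB97X-D/def2-TZVP.

The far end of the path needs the same questioning. What energy separates the product from the two starting molecules, and how far does that figure differ from level to level? The step comes out with a reaction energy of -28.7 kcal/mol between the separate, relaxed molecules of the two sides, in electronic energy at B3LYP-D3(BJ)/def2-SVP in the gas phase. The next single point brings a reaction energy of -22.6 kcal/mol between the separate, relaxed molecules of the two sides, in electronic energy at B3LYP-D3(BJ)/def2-TZVP//B3LYP-D3(BJ)/def2-SVP in the gas phase. Then come a reaction energy of -30.0 kcal/mol between the separate, relaxed molecules of the two sides, in electronic energy at M06-2X/def2-TZVP//B3LYP-D3(BJ)/def2-SVP in the gas phase and a reaction energy of -29.2 kcal/mol between the separate, relaxed molecules of the two sides, in electronic energy at ωB97X-D/def2-TZVP//B3LYP-D3(BJ)/def2-SVP in the gas phase.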